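Reading `CC(=O)/[CH:7]=[CH:4]/[CH:8]=[CH2:2].C1COC([CH:3]=[O:5])O1>>CC(=O)[C@H:7]1[CH:4]=[CH:8][CH2:2][O:5][C@@H:3]1C1OCCO1`, I need two new bonds: C7-C3 forms and C2-O5 forms. Nothing leaves either molecule. C3-O5 drops to a single bond. C7-C4 drops to a single bond, and C8-C2 drops to a single bond. C4-C8 rises to a double bond.

The step drawn here, read from left to right, is a hetero-Diels-Alder reaction of a diene with a heterodienophile.

I check the partners. The diene is `[CH2:2]=[CH:8]/[CH:4]=[CH:7]/C(C)=O`, with its acetyl group on C7 and its methylene end at C2. The heterodienophile is `[O:5]=[CH:3]C1OCCO1`. Its aldehyde supplies C3 and O5, and its five-membered ring stays as drawn on C3. The product `CC(=O)[C@H:7]1[CH:4]=[CH:8][CH2:2][O:5][C@@H:3]1C1OCCO1` holds a new six-membered ring: C7, C4, C8, C2, O5, C3.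

Now the saddle point. There the reacting atoms form a ring of six atoms, and the shape is exo, with the acetyl carbonyl group s-cis to the reacting double bond beside it. The saddle point and the minima on both sides were optimised at B3LYP-D3(BJ)/def2-SVP. Every other level is a single point on those structures.

So I have three questions. What does the dispersion term do to the barrier? What does another basis set do to it? What does another functional with another basis set do to it?

Energies are given in electronic energy at B3LYP-D3(BJ)/def2-SVP in the gas phase and a barrier is counted from the separated molecules, unless something else is named.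

I take the dispersion term now: at B3LYP-D3(BJ)/def2-SVP, in electronic energy, the D3(BJ) dispersion term lowers the barrier, counted from the separated molecules, by 10.7 kcal/mol.

Next comes a swap of basis set. From B3LYP-D3(BJ)/def2-SVP to B3LYP-D3(BJ)/6-31G(d)//B3LYP-D3(BJ)/def2-SVP the barrier, counted from the separated molecules, moves by 0.1 kcal/mol: the two values count as about the same; both barriers are in electronic energy in the gas phase.

Then I change functional and basis set at once. From B3LYP-D3(BJ)/def2-SVP to PBE0-D3(BJ)/def2-TZVP//B3LYP-D3(BJ)/def2-SVP the barrier, counted from the separated molecules, rises by 2.6 kcal/mol; both barriers are in electronic energy in the gas phase.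

Now the barriers themselves, in the same order. My starting point is a 17.1 kcal/mol barrier in electronic energy above the separated molecules at B3LYP-D3(BJ)/def2-SVP in the gas phase. With the dispersion term gone, the saddle point stands at a 27.8 kcal/mol barrier in electronic energy above the separated molecules at B3LYP/def2-SVP//B3LYP-D3(BJ)/def2-SVP in the gas phase. The swap of basis set gives a 17.0 kcal/mol barrier in electronic energy above the separated molecules at B3LYP-D3(BJ)/6-31G(d)//B3LYP-D3(BJ)/def2-SVP in the gas phase. The change of functional and basis set gives a 19.7 kcal/mol barrier in electronic energy above the separated molecules at PBE0-D3(BJ)/def2-TZVP//B3LYP-D3(BJ)/def2-SVP in the gas phase.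

That leaves the other end of the step: the product against the two reactants. How does that balance read at each level? I begin with a reaction energy that comes to -28.8 kcal/mol in electronic energy between the separate, relaxed molecules of the two sides at B3LYP-D3(BJ)/def2-SVP in the gas phase. Next I write down a reaction energy that comes to -18.8 kcal/mol in electronic energy between the separate, relaxed molecules of the two sides at B3LYP/def2-SVP//B3LYP-D3(BJ)/def2-SVP in the gas phase. The calculation then has a reaction energy that comes to -27.4 kcal/mol in electronic energy between the separate, relaxed molecules of the two sides at B3LYP-D3(BJ)/6-31G(d)//B3LYP-D3(BJ)/def2-SVP in the gas phase. I close the list with a reaction energy that comes to -30.3 kcal/mol in electronic energy between the separate, relaxed molecules of the two sides at PBE0-D3(BJ)/def2-TZVP//B3LYP-D3(BJ)/def2-SVP in the gas phase.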